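Groups at the reacting atoms, as drawn in `N#Cc1cccc([C@@:2]23[CH:5]=[CH:1][C@@H:3]([CH:7]=[CH:9]2)[CH2:10][CH2:8]3)c1>>N#Cc1cccc(-[c:2]2[cH:5][cH:1][cH:3][cH:7][cH:9]2)c1.[CH2:10]=[CH2:8]`: C2 carries a phenyl ring with a cyano group meta to the attachment point, C3 carries one hydrogen, and C8 and C10 are methylene carbons with two hydrogens each. The step drawn here, read from left to right, is a retro-Diels-Alder loss of an alkene from a bicyclooctadiene to an arene. The reactant is one molecule, a bicyclic core with that substituted phenyl ring on it: C2 and C3 are its two bridgeheads, joined by three two-carbon bridges. Two of the bridges, C5-C1 and C7-C9, are drawn with a double bond; the third, C10-C8, is drawn with a single bond, with C8 attached to C2 and C10 attached to C3. Worth keeping straight: the product side is two separate molecules. One is ethene, built from C10 and C8 alone. The other is a benzene ring made of C2, C5, C1, C3, C7 and C9, linked through C2 by a single bond to the phenyl ring with the cyano group. Two bonds break, C2-C8 and C3-C10. C10-C8 rises to a double bond. Inside the six-membered ring, C2-C5, C2-C9, C1-C3 and C3-C7 are drawn single in the reactant and each gains double-bond character, while C5-C1 and C7-C9, drawn double there, become bonds of the benzene ring. No pair of atoms on the product side is bonded that was unbonded in the reactant. C2 and C3 each have four bonded neighbours in the reactant and three in the product. By reaction energy is meant the difference between the separate, relaxed molecules of the two sides; electronic energies in the gas phase are used throughout; one set of geometries, optimised at B3LYP-D3(BJ)/def2-SVP, serves both levels. This step's reaction energy is -6.8 kcal/mol at B3LYP-D3(BJ)/def2-SVP and -12.7 kcal/mol at B3LYP-D3(BJ)/def2-TZVP: a shift of -5.9 kcal/mol. Over 149 counted steps of this class, the shift has a median of -6.1 kcal/mol, eight of ten from -6.6 kcal/mol to -5.8 kcal/mol; among those counted, this step lies inside that span. For a further step in this class, take 6.1 kcal/mol off its reaction energy at B3LYP-D3(BJ)/def2-SVP to estimate the one at B3LYP-D3(BJ)/def2-TZVP, usually to within 0.5 kcal/mol, as far as that span reaches from the median; the margin tells how well the one level can stand in for the other in this class, not how accurate either is. This step by the rule: -6.8 kcal/mol less 6.1 kcal/mol comes to -12.9 kcal/mol; at B3LYP-D3(BJ)/def2-TZVP the calculation gives -12.7 kcal/mol; 0.2 kcal/mol apart, inside the margin.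

How often such an estimate holds was counted on some computed cases of the class; for further cases it may hold less often.

With the geometries unchanged, a better level, ωB97M-V/def2-TZVP, gives this step a reaction energy of -1.5 kcal/mol.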